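`c1(=O)n(c2ccccc2n1CC)[C@@H]1CCN([CH2:9][C@H:6]2[C:4]([CH3:7])([CH3:1])[CH2:2][CH2:8][CH2:5][CH2:3]2)C[C@H]1CO`

The ring C6-C3-C5-C8-C2-C4 is the part that moves in this molecule: `c1(=O)n(c2ccccc2n1CC)[C@@H]1CCN([CH2:9][C@H:6]2[C:4]([CH3:7])([CH3:1])[CH2:2][CH2:8][CH2:5][CH2:3]2)C[C@H]1CO`. No bond forms or breaks: this is a cyclohexane ring moving out of its chair. All six of its atoms are carbon, and the four atoms C3, C5, C8 and C2 are plain methylene carbons with no substituent. The two remaining ring atoms, C4 and C6, are bonded to each other and carry everything attached to the ring. C4 is a quaternary carbon holding the pair of methyl groups C1 and C7. C6 is a stereocentre holding a hydrogen and the methylene carbon C9. The energies and geometries were obtained with OrbMol v2, a neural network potential. C9 leads to the nitrogen of a piperidine ring. That piperidine carries a hydroxymethyl group on one carbon, and the neighbouring carbon is bonded to a nitrogen of a benzimidazolone. The other nitrogen of the benzimidazolone bears an ethyl group. This entire heterocyclic portion hangs from the moving ring through C9 alone.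

The drawing leaves several matters open. Are C9, C7 and C1 axial or equatorial in the chair? Does the path begin in the lower of the available chairs? What shape does the ring reach, and how far does its pucker change on the way? What energy does the motion require?

In the chair, C9 on C6 is axial, C7 on C4 is axial and C1 on C4 is equatorial. The path starts from this chair, which need not be the lower one. From the chair the ring passes to a twist-boat. The total pucker of the ring is 0.56 Å in the chair, 0.59 Å in the transition structure and 0.74 Å in the twist-boat. Barriers start from the first minimum, in gas-phase electronic energy. The ring crosses a 9.3 kcal/mol barrier. The path was followed from a single starting conformer. The end lies 6.4 kcal/mol above the start. The potential was trained to match ωB97M-V/def2-TZVPD. The twist-boat faces a barrier of 2.9 kcal/mol for the way back. The step stops short of the inverted chair, which was not calculated.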